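On seeing the two structures, the forecaster would first ask what passes from one molecule to the other. The step as drawn is `[CH3:6][OH:1].COc1cccc([C:4](C(F)F)=[O:2])c1>>[CH2:6]=[O:1].COc1cccc([C@H:4](C(F)F)[OH:2])c1`. The step drawn here, read from left to right, is an uncatalysed transfer of two hydrogens from an alcohol to a carbonyl group. Partner A is `[CH3:6][OH:1]`, which bears O1, C6, H1 and H6, and partner B is `COc1cccc([C:4](=[O:2])C(F)F)c1`, which bears O2 and C4.

The drawing can be read before any energy enters. Partner A carries H1 on O1 and H6 on C6. Partner B has C4 doubly bonded to O2, and C4 also bears the difluoromethyl group and a benzene ring. That ring has a methoxy group meta to C4. Two bonds form, H6-C4 and H1-O2, and two break, H6-C6 and O1-H1. In the drawing, C6-O1 rises to a double bond and C4-O2 drops to a single bond.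

The forecaster reasoned that an uncatalysed transfer would leave all the charge separation to the cyclic arrangement itself. It reasoned that this would push the barrier up. The forecaster argued that the difluoromethyl group would make C4 more willing to accept H6 as a hydride, and that the methoxy group would have a small influence. The forecaster reasoned that partner A would be a poor hydride source with an unsubstituted carbon behind it. The forecaster concluded with a figure for the free-energy barrier above the complex of the two partners.

For the geometry, the forecaster pictured H6 as standing between C6 and C4 at the saddle point, and it gave H6-C6 a stretched length. The forecaster expected the passage of H1 from O1 to O2 to be more advanced and shorter in range. It reasoned that H1-O2 would be the shorter of the two contacts. The forecaster judged both transfers to stand at a comparable stage, and it concluded that the transition state would be central.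

The calculation can now be taken item by item, and the shape of the path comes first. The path runs in one stage, and its saddle point has a single imaginary frequency of 1438i cm-1.

The hydrogen moving between the carbons is the natural place to begin. On the side of C6, the optimised structures have H6-C6 at 1.11 Å at the reactant end of the path and H6-C6 at 1.34 Å at the transition state. The forecast of 1.40 Å for H6-C6 is 0.06 Å longer than the calculated value and counts as a hit. On the side of C4, the computed geometries hold H6-C4 at 1.11 Å at the product end of the path and H6-C4 at 1.35 Å at the transition state.

The hydrogen moving between the oxygens comes next. At O1, the calculation has O1-H1 at 0.97 Å at the reactant end of the path and O1-H1 at 1.23 Å at the transition state. At O2, the computed values are H1-O2 at 0.98 Å at the product end of the path and H1-O2 at 1.16 Å at the transition state. The forecast of 1.20 Å for H1-O2 is 0.04 Å longer than the calculated value and counts as a hit.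

Lengths alone leave open how far each bond has travelled, and for that question a second measure is needed. By bond order is meant the Wiberg bond order in the IAO basis, by charge the IAO charge, at B3LYP-D3(BJ)/def2-SVP. The bond order of H6-C4 at the transition state, 0.45, and that of H1-O2, 0.47, are about the same, and the bond order of O1-H1 at the transition state, 0.40, is smaller than that of H6-C6, 0.47. The two carbon-oxygen bonds show a bond order of 1.36 for C6-O1 at the transition state and a bond order of 1.26 for C4-O2. For the hydrogen between the carbons, H6-C6 stands at 51% of its change in bond order, and H6-C4 stands at 49% of its change in bond order. H6-C6 and H6-C4 are about equally far along at the transition state. For the hydrogen between the oxygens, H1-O2 stands at 56% of its change in bond order at the transition state, and O1-H1 stands at 55% of its change in bond order. At the transition state, H1-O2 and O1-H1 are about equally far along. The four forming and breaking bonds have made 53% of their change in bond order on average at the transition state, and the structure has a synchronicity of 0.96 at the transition state. The blind forecast that the transition state would be central holds: the saddle point is central.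

Charges on the atoms give one further description of this structure. H6 carries 0.11 e on H6 at the reactant end of the path and 0.11 e on H6 at the transition state. C6 holds -0.16 e on C6 at the reactant end of the path and 0.01 e on C6 at the transition state. C4 holds 0.34 e on C4 at the reactant end of the path and 0.22 e on C4 at the transition state.

What remains is the energy of the climb. Energies are given in free energy (low modes after Grimme, 1 atm) at B3LYP-D3(BJ)/def2-TZVP//B3LYP-D3(BJ)/def2-SVP in the gas phase, unless something else is named, and a barrier is counted from the complex of the two partners. Among the frontier orbitals of the separate partners, the gap from the HOMO of partner B to the LUMO of partner A at B3LYP-D3(BJ)/def2-SVP, 8.0 eV, is larger than the gap from the HOMO of partner A to the LUMO of partner B at B3LYP-D3(BJ)/def2-SVP, 5.1 eV. The price of reshaping the two molecules can be stated directly: the electronic distortion energy of partner A at B3LYP-D3(BJ)/def2-SVP in the gas phase, 52.2 kcal/mol, is larger than that of partner B, 15.3 kcal/mol. Between the distorted partners stands an electronic interaction energy of -45.2 kcal/mol between the two distorted partners at the transition state at B3LYP-D3(BJ)/def2-SVP in the gas phase.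

Next comes a reaction energy in free energy (low modes after Grimme, 1 atm) between the minima at the two ends of the path at B3LYP-D3(BJ)/def2-TZVP//B3LYP-D3(BJ)/def2-SVP in the gas phase that comes to 4.4 kcal/mol. The profile also carries a barrier in electronic energy above the separated molecules at B3LYP-D3(BJ)/def2-SVP in the gas phase that comes to 22.2 kcal/mol. The figure at the centre of this discussion is a barrier in free energy (low modes after Grimme, 1 atm) above the complex of the two partners at B3LYP-D3(BJ)/def2-TZVP//B3LYP-D3(BJ)/def2-SVP in the gas phase that comes to 32.1 kcal/mol. The blind forecast of 40.0 kcal/mol for the barrier in free energy (low modes after Grimme, 1 atm) above the complex of the two partners at B3LYP-D3(BJ)/def2-TZVP//B3LYP-D3(BJ)/def2-SVP in the gas phase lies 7.9 kcal/mol over the calculated value.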